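`O=[C:2]=[CH:1]Br.COC[CH:9]=[O:6]`

I start with what is drawn. C1 carries a bromine and a hydrogen, and it is double-bonded to C2. C2 carries the ketene oxygen. C9 is the aldehyde carbon: it bears a methoxymethyl group and is double-bonded to O6. The new bonds are C1-C9 and C2-O6. C1-C2 drops to a single bond, and C9-O6 drops to a single bond. The product `COC[C@@H:9]1[O:6][C:2](=O)[C@H:1]1Br` has a four-membered ring.

What would one expect from these structures? One would expect O6 to attack C2 as the nucleophile. C1-C9 should close subsequently. The forecaster reasoned that the bromine would make C2 a better electrophile. It thought the methoxymethyl group would make C9 slightly more electrophilic. The forecaster reasoned that forming the two new bonds should release much energy. It expected the four-membered ring to give part of that back. It thought the high energy of the ketene would push the balance further down. It mistakenly assumed the bromine would stabilize the ketene a little, though a halogen in fact destabilizes a ketene.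

I need a height now. What follows is electronic energy at ωB97M-V/def2-TZVP on geometries from B3LYP-D3(BJ)/def2-SVP in the gas phase wherever nothing else is named, with each barrier counted from the separated molecules. For the saddle point the calculation has a barrier of 17.1 kcal/mol in electronic energy above the separated molecules at ωB97M-V/def2-TZVP//B3LYP-D3(BJ)/def2-SVP in the gas phase. The blind forecast of 22.0 kcal/mol for the barrier in electronic energy above the separated molecules at ωB97M-V/def2-TZVP//B3LYP-D3(BJ)/def2-SVP in the gas phase lies 4.9 kcal/mol over the calculated value. Now I look across the whole step, which comes to a reaction energy of -39.4 kcal/mol in electronic energy between the separate, relaxed molecules of the two sides at ωB97M-V/def2-TZVP//B3LYP-D3(BJ)/def2-SVP in the gas phase. The blind forecast of -24.0 kcal/mol for the reaction energy in electronic energy between the separate, relaxed molecules of the two sides at ωB97M-V/def2-TZVP//B3LYP-D3(BJ)/def2-SVP in the gas phase lies 15.4 kcal/mol over the calculated value.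

That barrier is one number among several, so I go through the kinds of energy one at a time. Zero-point energy is the vibrational energy that a molecule keeps even in its lowest state. With that term included I have a barrier of 18.7 kcal/mol in electronic energy with zero-point energy above the separated molecules at ωB97M-V/def2-TZVP//B3LYP-D3(BJ)/def2-SVP in the gas phase. Enthalpy is the next kind, and it gives a barrier of 18.1 kcal/mol in enthalpy above the separated molecules at ωB97M-V/def2-TZVP//B3LYP-D3(BJ)/def2-SVP in the gas phase. Free energy comes after that, with a barrier of 30.9 kcal/mol in free energy (harmonic, 1 atm) above the separated molecules at ωB97M-V/def2-TZVP//B3LYP-D3(BJ)/def2-SVP in the gas phase. Treating the low modes differently brings a barrier of 31.8 kcal/mol in free energy (low modes after Grimme, 1 atm) above the separated molecules at ωB97M-V/def2-TZVP//B3LYP-D3(BJ)/def2-SVP in the gas phase. I change the standard state too. The harmonic treatment then stands at a barrier of 29.0 kcal/mol in free energy (harmonic, 1 M) above the separated molecules at ωB97M-V/def2-TZVP//B3LYP-D3(BJ)/def2-SVP in the gas phase. With both changes in place I arrive at a barrier of 29.9 kcal/mol in free energy (low modes after Grimme, 1 M) above the separated molecules at ωB97M-V/def2-TZVP//B3LYP-D3(BJ)/def2-SVP in the gas phase.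

The starting point is still open. I turn to the second zero. The climb from there comes out as a barrier of 21.9 kcal/mol in electronic energy above the complex of the two partners at ωB97M-V/def2-TZVP//B3LYP-D3(BJ)/def2-SVP in the gas phase. I want the distance between the two zeros as well. Counted from the complex of the two partners the barrier in electronic energy at B3LYP-D3(BJ)/def2-SVP in the gas phase is 6.2 kcal/mol higher than counted from the separated molecules. Keep basis-set superposition in mind: with a double-zeta basis, partners that sit close use each other's basis functions, so the complex and the saddle point both come out a few kcal/mol too low relative to the separated molecules.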